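`C[C:7](C)=[C:8]=O.C[Si](C)(C)[C:5]#[CH:9]`

Note to self, reading the drawing: two methyl groups sit on C7, the end carbon of the ketene `C[C:7](C)=[C:8]=O`, and C8 beside it is the central carbon. The partner is the alkyne `C[Si](C)(C)[C:5]#[CH:9]`, with a trimethylsilyl group on C5 and one hydrogen on C9. The other side of the arrow is a single molecule, `C[Si](C)(C)[C:5]1=[CH:9][C:7](C)(C)[C:8]1=O`.

As drawn, from left to right, this step is a [2+2] cycloaddition of a ketene with an alkyne to a cyclobutenone.

Two bonds form, and each one joins a carbon of the ketene to a carbon of the alkyne. C7-C9 is a new bond: it ties the carbon with the two methyl groups to the carbon with the hydrogen. C8-C5 is also a new bond: it ties the central ketene carbon to the carbon with the silicon group. As drawn, no bond breaks outright. C7-C8 is a double bond in the ketene and drops to a single bond in the product. C5-C9 is a triple bond in the alkyne and a double bond in the product. The product holds a four-membered ring. Its members are the four labelled carbons, and the oxygen stands outside it on C8. Worth keeping straight for later: the trimethylsilyl group and the two methyl groups stand on ring carbons across from each other, with C8 and C9 between them.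

The class is one in which two molecules become one; energies, geometries and harmonic frequencies alike come from B3LYP-D3(BJ)/def2-SVP, gas phase; for both reaction energies the reactant side's energy is taken off the product side's: a difference between the separate, relaxed molecules of the two sides. This step's reaction energy: -39.8 kcal/mol in electronic energy, -36.2 kcal/mol with zero-point energy; the correction is +3.6 kcal/mol. Every vibration keeps some energy even at absolute zero, its zero-point energy; two molecules end as one, so free motion has turned into further vibrations, and the product side holds more zero-point energy. For the 22,029 computed steps of whatever class in which two molecules become one, the largest with 28 non-hydrogen atoms, the corrections centre on a median of +4.5 kcal/mol, with four in five between +3.4 kcal/mol and +5.6 kcal/mol; for a step whose class is not counted, that gives: electronic reaction energy plus 4.5 kcal/mol, margin 1.1 kcal/mol. That margin comes from the classes counted, most of them cycloadditions, and holds less often outside them. Narrowed to this class (76 counted steps) the median correction is +4.0 kcal/mol and four in five fall between +3.5 kcal/mol and +5.2 kcal/mol; this step's own correction lies inside that range. The reaction energy with zero-point energy of a further step of this class is estimated by its electronic reaction energy plus 4.0 kcal/mol, the margin being 1.2 kcal/mol, that range's farthest reach from its median; the two margins come from how far the corrections scatter; the error of the level itself is in neither. On this step, by the count of molecules alone, -39.8 kcal/mol plus 4.5 kcal/mol gives -35.3 kcal/mol, 0.9 kcal/mol from the computed -36.2 kcal/mol: inside the count's margin of 1.1 kcal/mol. Worked with the class's median, -39.8 kcal/mol plus 4.0 kcal/mol comes to -35.8 kcal/mol, 0.4 kcal/mol from the computed -36.2 kcal/mol, inside the class's margin of 1.2 kcal/mol; here the class's rule comes nearer.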